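What can be read off the drawn structures alone? The first partner, `C[N:2]=[C:9]=N`, is a chain in which the carbon C9 stands between two nitrogen atoms, doubly bonded to each. N2 bears a methyl group; the other nitrogen bears a hydrogen. The second partner, `C[CH:1]=[O:7]`, has a carbon C1 that carries a methyl group and a hydrogen and is doubly bonded to O7. In the product `[H]/N=[C:9]1\[O:7][CH:1](C)[N:2]1C` these four atoms are joined in a ring of four. N2-C1 forms and C9-O7 forms. C1-O7 drops to a single bond, and N2-C9 drops to a single bond. The nitrogen with the hydrogen stays outside the ring, still doubly bonded to C9.

What would one expect from this? The forecaster reasoned that C9 should be the electrophilic site of its chain and that the lone pairs of O7 should be the natural nucleophile toward it. The forecaster judged C1 to be a mild electrophile beside C9. It therefore expected the oxygen to bond to C9 and only then N2 to close onto C1. The forecaster pictured one transition state and no intermediate, yet a path that would run in two stages. The forecaster thought that a four-membered ring should give the product no advantage in energy, so it expected a late transition state. It also expected a costly climb, since it thought that neither partner could stabilise separated charge.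

A sceptic wants the terms fixed ahead of any figure. On energies: unless something else is named, an energy here is an electronic energy at B3LYP-D3(BJ)/def2-SVP in the gas phase, and a barrier is counted from the complex of the two partners. On bonding: by bond order is meant the Wiberg bond order in the IAO basis.

Where do the four atoms stand at the reactant end of the path? The calculation gives the answer for the two new contacts: 1% into the stretch of the path in which the bonds change, the electronic energy at B3LYP-D3(BJ)/def2-SVP in the gas phase stands at 12.0 kcal/mol above the complex of the two partners; N2-C1 is 2.26 Å long (bond order 0.09), C9-O7 is 2.59 Å long (0.01).

How high is the top? The calculation gives a barrier of 36.8 kcal/mol in electronic energy above the complex of the two partners at B3LYP-D3(BJ)/def2-SVP in the gas phase. A second level on the same geometry gives a barrier of 35.1 kcal/mol in electronic energy above the complex of the two partners at ωB97M-V/def2-TZVP//B3LYP-D3(BJ)/def2-SVP in the gas phase. On the height, the blind forecast of 35.0 kcal/mol for the barrier in electronic energy above the complex of the two partners at B3LYP-D3(BJ)/def2-SVP in the gas phase came out 1.8 kcal/mol too low, which counts as a hit.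

Where on the path does that top lie? According to the calculation, the transition state comes at 51% of the stretch of the path in which the bonds change. On its position, the blind forecast that the transition state would be late does not hold: judged by how far the bond changes have come, the transition state is early.

How do the two new bonds compare at the top? The calculation finds that at the transition state, N2-C1 is further along than C9-O7. Does that fix a sequence for the whole path? On the sequence, the blind forecast that C9-O7 would change before N2-C1 along the path is one that the numbers lean against: they put N2-C1 ahead, though not by enough on every measure for a firm call. On the form of the path, the forecast that the path would run in two stages does not hold: the path runs in one stage.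

What remains to be looked at is the ring at the product end, again through the two new bonds and the energy. The calculation places the atoms as follows: 96% into the stretch of the path in which the bonds change, the electronic energy at B3LYP-D3(BJ)/def2-SVP in the gas phase stands at 1.7 kcal/mol above the complex of the two partners; N2-C1 is 1.46 Å long (bond order 0.96), C9-O7 is 1.55 Å long (0.84).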